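`O/[CH:4]=[CH:8]\[C:3](=[O:7])[NH2:6]`

Read from the structures, a hydroxyl group sits on C4 and a primary amide group sits on C8, its carbonyl carbon C3 bonded to O7 and to the amino nitrogen N6; the step as drawn is `O/[CH:4]=[CH:8]\[C:3](=[O:7])[NH2:6]>>O[CH:4]([CH:8]=[C:3]=[O:7])[NH2:6]`. The steps of its class are taken from two public data sets and computed anew: those in which the same pattern of bonds between the same elements forms, breaks and changes in order.

The reactant `[NH2:6][C:3](=[O:7])/[CH:8]=[CH:4]\O` is an enol and an amide in one molecule. Its carbon chain runs C4, C8, C3, with a double bond between C4 and C8, and C4 and C8 each bear one hydrogen. As drawn, the hydroxyl group on C4 and the amide carbon C3 stand on the same side of that double bond. N6 bears two hydrogens, and its one bond to carbon is the bond to C3. The amino group shifts from C3 to C4, across C8. At the nitrogen, the C3-N6 bond breaks and the N6-C4 bond forms. In the chain, C4-C8 drops to a single bond and C3-C8 rises to a double bond. C3-O7 is drawn as a double bond on both sides of the reaction. No hydrogen changes its place, and the hydroxyl oxygen stays on C4. At the saddle point, four of the five labelled atoms form a ring, and C3-O7 lies outside it. The product `[NH2:6][CH:4](O)[CH:8]=[C:3]=[O:7]` is a ketene: C3 now has double bonds to C8 and O7, and C4 is a saturated carbon bearing the hydroxyl group, the amino group, a hydrogen and C8. The two molecules are neutral isomers.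

On geometries from B3LYP-D3(BJ)/def2-SVP throughout: electronic energies in the gas phase, with barriers from the minimum at the reactant end of the path. This step's barrier is 61.7 kcal/mol at M06-2X/def2-TZVP and 59.6 kcal/mol at ωB97M-V/def2-TZVP: it moves by -2.1 kcal/mol. The class's own record, 181 steps computed alike: a median move of -1.5 kcal/mol, eight of ten from -2.2 kcal/mol to -0.9 kcal/mol: this step lies inside that span. A next step of this class computed alike: its barrier at M06-2X/def2-TZVP plus the class's median, give or take 0.7 kcal/mol, is what to expect at ωB97M-V/def2-TZVP: it held in eight of ten or more of these steps. On this step itself 61.7 kcal/mol with the median added gives 60.2 kcal/mol, 0.6 kcal/mol from the 59.6 kcal/mol at ωB97M-V/def2-TZVP: within that allowance; taken as it is, the barrier at M06-2X/def2-TZVP misses that at ωB97M-V/def2-TZVP by 2.1 kcal/mol; this step is itself among the 181 steps counted.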